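Which bonds form and which break in this step? Read them off the drawing: `Cc1cn(-c2ccc(C(N)=O)cc2)c2c1[C:8](=[O:2])CC(C)(C)C2.[FeH2:3]<-1<-2(<-[C-]#[O+])<-[P:4](CC[NH:6]1CC[P:9]2(C)C)(C)C>>Cc1cn(-c2ccc(C(N)=O)cc2)c2c1[C@@H:8]([O-:2])CC(C)(C)C2.[FeH+:3]<-1<-2(<-[P:9](C)(C)CC[NH:6]2CC[P:4]1(C)C)<-[C-]#[O+]`. By the drawing, C8-H3a forms while Fe3-H3a breaks. The energies and structures rest on a neural network potential, OrbMol v2. What sits on the metal? At the start Fe3 bears carbon monoxide and an amine pincer with two dimethylphosphino arms. The amine nitrogen N6 carries H6 and is joined to P4 and to P9 through ethylene bridges, and Fe3 also holds H3a and H3b. Arrows in the drawing mark ligands that give both electrons of the bond. Now turn to the partner, a ketone. C8 carries O2 and stands on a ring fused to a pyrrole, and the pyrrole nitrogen bears a phenyl ring with a carboxamide group. The step is a hydride transfer from iron to a carbonyl carbon, which gives an ion pair. In the final drawing C8 carries the former H3a and a charged O2 with one configuration fixed, while Fe3 carries a positive charge and keeps H3b, carbon monoxide and the pincer.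

What does the drawing leave open? First, do the partners meet before anything moves? At the start the two molecules make up one complex. This is one step of the cycle, from a complex taken as already formed. Does H3a part from the iron entirely? The drawing leaves it out, but at the end H3a is still held by Fe3 as well. And what becomes of H6? At the end H6 is still on N6 and holds O2, and the two ions lie together as a pair. What can you say on the geometry of these two ends? No bond lengths are given for the start and the end, as too few were checked.

So go to the one point with a geometry to read. How far has H3a travelled? C8-H3a is 1.47 Å at the top of the barrier, and Fe3-H3a measures 1.65 Å at the top of the barrier. What is happening around the oxygen? O2···H6 measures 1.80 Å at the top of the barrier, and N6-H6 is 1.03 Å at the top of the barrier. O2-C8 is 1.27 Å at the top of the barrier. And the rest of the iron? Fe3-H3b measures 1.54 Å at the top of the barrier, and Fe3-N6 stands at 2.07 Å at the top of the barrier. Fe3-P9 is 2.19 Å at the top of the barrier, and Fe3-P4 is 2.19 Å at the top of the barrier.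

Now the energies. OrbMol v2 aims to copy ωB97M-V/def2-TZVPD; a small network trained at that level on similar steps corrected the electronic energies. Which spin state applies? The complex was taken as a singlet throughout. The measure is gas-phase electronic energy, from the first minimum. The hydride crosses an activation barrier of 16.3 kcal/mol. The barrier is counted from a single arrangement and conformer of the partners, and a lower one may exist. Where does the step finish? The step ends 15.2 kcal/mol above its start. How firm is the way back? Zero-point energy is missing from the electronic energies, while a hydrogen moves in this step. One barrier of the step, forward or back, lies near the method's error.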